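`CC(=O)OC[C:4](=[C:8]=[O:7])[C:3](C)=[O:5].CO[C:10]#[CH:1]`

Two bonds have to be made, O5-C10 and C8-C1, in the reaction `CC(=O)OC[C:4](=[C:8]=[O:7])[C:3](C)=[O:5].CO[C:10]#[CH:1]>>CO[c:10]1[o:5][c:3](C)[c:4](COC(C)=O)[c:8](=[O:7])[cH:1]1`. No bond has to be broken outright, and every atom of both molecules stays in the product. In `CC(=O)OC[C:4](=[C:8]=[O:7])[C:3](C)=[O:5]`, C4 is bonded to C8 of the ketene unit, to C3 of the acetyl group and to a methylene carbon that bears the acetoxy group. C3 carries a methyl group and the carbonyl oxygen O5. In `[CH:1]#[C:10]OC`, C10 carries the methoxy group and C1 the terminal hydrogen. So O5 ends up on the methoxy-bearing carbon C10, and C8, the carbon between C4 and O7, ends up on the terminal carbon C1. The product `CO[c:10]1[cH:1][c:8](=[O:7])[c:4](COC(C)=O)[c:3](C)[o:5]1` holds a six-membered ring of O5, C3, C4, C8, C1 and C10. Other drawn bonds change in the same step. C3-C4 rises to a double bond. O5-C3 drops to a single bond, C4-C8 drops to a single bond, and C10-C1 drops to a double bond.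

As drawn, from left to right, this step is a [4+2] cycloaddition of an alpha-oxoketene with an alkyne to a 4H-pyran-4-one.

The saddle point of this step and the minima on both sides were optimised at B3LYP-D3(BJ)/def2-SVP in the gas phase. How high does the saddle point stand above the separated molecules, and how much energy lies between the two sides of the reaction? How far do these numbers differ from one level to another? For the numbers that come now, unless something else is named, an energy here is an electronic energy at B3LYP-D3(BJ)/def2-SVP in the gas phase, and a barrier is counted from the separated molecules. The calculation gives the step a barrier of 5.3 kcal/mol in electronic energy above the separated molecules at B3LYP-D3(BJ)/def2-SVP in the gas phase. Between its two sides lies a reaction energy of -74.7 kcal/mol in electronic energy between the separate, relaxed molecules of the two sides at B3LYP-D3(BJ)/def2-SVP in the gas phase.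

Two further levels stand as single points on those geometries, PBE0-D3(BJ)/def2-TZVP and ωB97X-D/def2-TZVP, taken here one after the other. The first of them gives the step a barrier of 8.6 kcal/mol in electronic energy above the separated molecules at PBE0-D3(BJ)/def2-TZVP//B3LYP-D3(BJ)/def2-SVP in the gas phase. Put as a shift, going from B3LYP-D3(BJ)/def2-SVP to PBE0-D3(BJ)/def2-TZVP//B3LYP-D3(BJ)/def2-SVP, in electronic energy in the gas phase, raises the barrier, counted from the separated molecules, by 3.3 kcal/mol. For the two sides, this single point yields a reaction energy of -75.6 kcal/mol in electronic energy between the separate, relaxed molecules of the two sides at PBE0-D3(BJ)/def2-TZVP//B3LYP-D3(BJ)/def2-SVP in the gas phase. The second single point assigns the step a barrier of 13.1 kcal/mol in electronic energy above the separated molecules at ωB97X-D/def2-TZVP//B3LYP-D3(BJ)/def2-SVP in the gas phase. As a shift, going from B3LYP-D3(BJ)/def2-SVP to ωB97X-D/def2-TZVP//B3LYP-D3(BJ)/def2-SVP, in electronic energy in the gas phase, raises the barrier, counted from the separated molecules, by 7.8 kcal/mol. Its figure for the two sides is a reaction energy of -69.6 kcal/mol in electronic energy between the separate, relaxed molecules of the two sides at ωB97X-D/def2-TZVP//B3LYP-D3(BJ)/def2-SVP in the gas phase.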